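Look for the bonds to be made and broken, by their atom labels, in `C[C:7]#[N+:5][N-:1]/[CH:2]=[N:8]/C1OCCO1>>C[c:7]1[n:5][n:1][cH:2][n:8]1C1OCCO1`. As drawn, from left to right, this step is a ring closure of an N-imidoyl nitrile imine to a 4H-1,2,4-triazole. What has to be made? One bond, C7-N8, and the drawing shows no bond that breaks outright. What do the two ends of that bond carry in the reactant? C7 bears a methyl group and is triple-bonded to N5, which has the formal positive charge. N5 is joined to N1, which has the formal negative charge. N1 is singly bonded to C2, a carbon with one hydrogen, and C2 is double-bonded to N8. N8 carries the dioxolane ring, attached through the carbon between its two oxygens. C7 and N8 are the two ends of an open chain of five atoms. And the product? The new C7-N8 bond closes a five-membered ring with neither formal charge left. In that ring, C2-N8 drops to a single bond, N1-C2 rises to a double bond, and C7-N5 is a double bond where the reactant has a triple one. N8 now has two ring neighbours beside its dioxolane carbon. Harmonic frequencies, geometries and energies all come from B3LYP-D3(BJ)/def2-SVP, gas phase; both barriers are heights above the reactant at its lowest located minimum; throughout this class one molecule passes through the saddle point. A barrier with zero-point energy is the electronic barrier plus the change in the energy that vibrations retain at absolute zero. On this step a correction of -0.5 kcal/mol links the electronic barrier, 5.4 kcal/mol, to the barrier with zero-point energy, 4.9 kcal/mol. In the 65 steps counted for this class the median correction is -0.5 kcal/mol, four in five from -0.6 kcal/mol to -0.4 kcal/mol; this step's correction lies inside that range. For a further step of the class: its electronic barrier less 0.5 kcal/mol, margin 0.1 kcal/mol: enough in at least four of five counted steps. Here: 5.4 kcal/mol less 0.5 kcal/mol leaves 4.9 kcal/mol, against 4.9 kcal/mol computed: 0.0 kcal/mol apart, inside the margin.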